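`CCC[C:9](=[O:1])[N-:5][N+:8]#[C:7]c1ccccc1`

A propyl chain sits on the carbonyl carbon C9 and a phenyl ring sits on C7 in the reaction `CCC[C:9](=[O:1])[N-:5][N+:8]#[C:7]c1ccccc1>>CCC[c:9]1[o:1][c:7](-c2ccccc2)[n:8][n:5]1`. The step drawn here, read from left to right, is a ring closure of an N-acyl nitrile imine to a 1,3,4-oxadiazole.

What is the molecule on the left? It is an open chain that runs O1, C9, N5, N8, C7. C9 carries O1 through a double bond and is joined to N5 through a single bond. N8 is tied to C7 through a triple bond.

Where are the formal charges on that chain? N5 bears a negative formal charge and its neighbour N8 a positive one, which leaves the molecule neutral overall.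

What is the molecule on the right? It is an oxadiazole, a five-membered ring with the sequence O1, C7, N8, N5, C9. O1 stands between the two ring carbons, and the two nitrogens are neighbours. No atom of the ring bears a formal charge.

Which bonds are new, and which are gone? C7-O1 is the new bond, and it closes the ring. No bond is gone.

Which of the remaining bonds are drawn differently on the two sides? C9-O1 drops to a single bond. N5-C9 rises to a double bond. C7-N8 is drawn triple in the open chain and double in the ring.

The energies are electronic, in the gas phase; both levels are run on one set of geometries, from B3LYP-D3(BJ)/def2-SVP; each reaction energy is taken between the reactant and the product, each at its lowest located minimum.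

For this step the calculation gives a reaction energy of -32.4 kcal/mol at B3LYP-D3(BJ)/def2-SVP and of -41.6 kcal/mol at ωB97M-V/def2-TZVP: the reaction energy shifts by -9.2 kcal/mol.

Among the 134 steps counted for this class, the median shift is -8.9 kcal/mol and eight of ten fall between -9.7 kcal/mol and -8.1 kcal/mol; this step, one of those counted, lies inside that span.

Given a further step of the class, the reaction energy at ωB97M-V/def2-TZVP is estimated as the one at B3LYP-D3(BJ)/def2-SVP less 8.9 kcal/mol, allowing 0.8 kcal/mol, as far as that span reaches from the median; it is the shift's spread that the margin measures: how near either level comes to the true value is another matter.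

Worked on this step, -32.4 kcal/mol less 8.9 kcal/mol makes -41.3 kcal/mol; the value computed at ωB97M-V/def2-TZVP is -41.6 kcal/mol; the two values lie 0.3 kcal/mol apart, inside the margin.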